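The forecaster thought at once of an oxygen atom handed over from nitrogen into a carbon-hydrogen bond. I want the structures in front of me, and then I will pick that thought up again. The reactants are `C[CH:3](C)C` and `C=[N:5][N@H+:6](C)[O-:4]`. The products are `C=[N:5][NH:6]C` and `C[C:3](C)(C)[OH:4]`. I read the changes off the drawings, one by one. O4-H3 forms. C3-O4 forms. O4-N6 breaks. C3-H3 breaks. That makes two bonds that form and two that break. In the reactant O4 carries a formal negative charge and N6 a formal positive one. C3 is a tertiary carbon with three methyl groups. N5 is doubly bonded to a methylene carbon. In the product alcohol O4 is bonded to both C3 and the former H3. N6 keeps its hydrogen and its methyl group on both sides. Good. That is all the drawings tell me.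

Now the forecaster's reasoning. The forecaster reasoned that the three methyl groups should steady a partial positive charge on C3 as the hydrogen leans toward oxygen. It reasoned that the imine group next door would take up the lone pair that N6 gets back, and that this would make the nitrogen-oxygen bond cheaper to give up. The forecaster argued that the alkane's carbon-hydrogen bond should be strong and unpolarised. The forecaster judged that the oxygen of the oxide would be a weak electrophile. The forecaster weighed the helps against the hindrances and guessed a barrier from them. On the look of the transition state, the forecaster reasoned that a strongly downhill step should not have a late one. It reasoned that the bridging hydrogen and the new carbon-oxygen contact would both be needed there, so that the carbon-hydrogen bond would be clearly stretched and the oxygen-hydrogen bond well advanced. The forecaster concluded that the transition state would be central. It guessed a carbon-hydrogen distance somewhat beyond that of the alkane, and it guessed an oxygen-hydrogen distance somewhat beyond that of the alcohol.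

I turn to the calculation.

Bond orders (Wiberg, IAO basis) and IAO charges are ours, at B3LYP-D3(BJ)/def2-SVP on the geometries of the RGD1 data set. The saddle point and the energies are that set's own: electronic energies at B3LYP-D3/TZVP in the gas phase, each side as the set optimised it, each molecule on its own. The set assigned the saddle point to this reaction with a trained classifier, and it reports no path followed from it at a DFT level.

I begin with the hydrogen. On its carbon side, the optimised saddle point has C3-H3 measuring 1.26 Å at the transition state. The forecast of 1.28 Å for C3-H3 came out 0.02 Å too long, which counts as a hit. On the oxygen side I find O4-H3 measuring 1.15 Å. For that distance, the forecast of 1.22 Å for O4-H3 came out 0.07 Å too long, which counts as a hit. The heavy atoms come next. The same structure shows C3-O4 measuring 2.27 Å and O4-N6 measuring 1.94 Å. Lengths alone do not tell me how much bond is there. I go to the bond orders. Around the hydrogen I read a C3-H3 bond order of 0.43 and an O4-H3 bond order of 0.47. How far has each bond come? For the two bonds to hydrogen: C3-H3 stands at 54% of its change in bond order, and O4-H3 stands at 54% of its change in bond order. The two bonds from oxygen to the heavy atoms are another matter: O4-N6 stands at 71% of its change in bond order, and C3-O4 stands at 33% of its change in bond order. O4-N6 is further along than C3-O4 at the transition state. I want one figure for the whole set. On average the four forming and breaking bonds stand at 53% of their change in bond order at the transition state. The spread among the four is caught by a synchronicity of 0.88 at the transition state. As to where the saddle point stands between the two sides, the blind forecast that the transition state would be central holds: the saddle point is central.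

Now the energies. The computed balance between the two sides is a reaction energy of -44.0 kcal/mol. The way back has a reverse barrier of 87.0 kcal/mol above the separate products. That leaves the forward direction, with a barrier above the separate reactants that comes to 43.0 kcal/mol. The blind forecast of 33.0 kcal/mol for the barrier came out 10.0 kcal/mol too low.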